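Begin with what the forecaster could see: the two structures, the bonds that change, the level and the medium. It could see no number of the calculation, and a sceptic should ask of each of its guesses what would have to be known to test it. On the page stands `C[N:6]=[N+:2]=[N-:5].C[C:7]#[C:8]C1OCCO1>>C[n:6]1[n:2][n:5][c:7](C)[c:8]1C1OCCO1`. As drawn, from left to right, this step is a 1,3-dipolar cycloaddition of an azide to an alkyne. Partner A is `C[N:6]=[N+:2]=[N-:5]`, which bears N2, N5 and N6, and partner B is `C[C:7]#[C:8]C1OCCO1`, which bears C7 and C8. N6 carries a methyl group and N5 is the terminal nitrogen, with N2 in the middle of the chain. C7 carries a methyl group and C8 carries the dioxolane ring. Two bonds form, N6-C8 and N5-C7, and the product holds a five-membered ring of N6, N2, N5, C7 and C8.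

What would such a step cost? The forecaster reasoned that the linear azide would have to bend and the alkyne would have to distort at both carbons. It judged that neither partner carried strong activation, and it expected the barrier to carry that whole cost. How far apart would the reacting atoms stand at the saddle point? The forecaster expected both forming bonds to be still long there. It thought that N6 was the more nucleophilic end of the azide and, probably mistakenly, that C8 was the slightly more electrophilic carbon, which in this alkyne is more likely to be C7. It concluded that N6-C8 should be the shorter of the two and that N5-C7 should trail slightly. Where on the path would that point lie? The forecaster reasoned that long bonds, a partly bent azide and a strongly exothermic reaction should place it early.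

Is there one saddle point between the two ends at all? The path has a single stage, and the saddle point has a single imaginary frequency of 390i cm-1. Now the distances that have to be tested. The optimised structure has an N6-C8 distance of 2.20 Å at the transition state, and the forecast of 2.20 Å for N6-C8 turned out exactly right, which counts as a hit. The other forming bond comes out as an N5-C7 distance of 2.18 Å, and the forecast of 2.30 Å for N5-C7 turned out 0.12 Å too long, which counts as a hit. N6-C8 at the transition state, 2.20 Å, and N5-C7, 2.18 Å, are about the same. The finished ring has an N6-C8 distance of 1.36 Å at the product end of the path and an N5-C7 distance of 1.37 Å.

Does the motion across the saddle point share itself out evenly over the two bonds? Of the stretching of the two forming bonds in the imaginary mode, N6-C8 makes up 33%, and of the stretching of the two forming bonds in the imaginary mode, N5-C7 makes up 67%.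

Distances give only part of the answer on position, and the rest has to come from bond orders: by bond order is meant the Wiberg bond order in the IAO basis, by charge the IAO charge, at B3LYP-D3(BJ)/def2-SVP. The forming bonds stand at an N6-C8 bond order of 0.26 at the transition state and an N5-C7 bond order of 0.29. Inside the partners the calculation has an N6-N2 bond order of 1.48, an N2-N5 bond order of 2.10 and a C8-C7 bond order of 2.47. N5-C7 and N6-C8 are about equally far along at the transition state, with a synchronicity of 0.98 at the transition state. The two forming bonds have made 21% of their change in bond order on average at the transition state, and the blind forecast that the transition state would be early holds: this is an early transition state.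

That leaves the energies, and a convention has to be fixed for them: what follows is electronic energy at B3LYP-D3(BJ)/def2-TZVP on geometries from B3LYP-D3(BJ)/def2-SVP in the gas phase, with each barrier counted from the complex of the two partners, wherever nothing else is named. Between the two ends the calculation has a -62.7 kcal/mol reaction energy between the minima at the two ends of the path, in electronic energy at B3LYP-D3(BJ)/def2-TZVP//B3LYP-D3(BJ)/def2-SVP in the gas phase. Which pair of frontier orbitals faces the narrower gap? The gap from the HOMO of partner A to the LUMO of partner B at B3LYP-D3(BJ)/def2-SVP, 7.9 eV, is larger than the gap from the HOMO of partner B to the LUMO of partner A at B3LYP-D3(BJ)/def2-SVP, 6.2 eV. How high is the saddle point, and how much does the answer hang on the method? With the saddle point and the minima on both sides kept as optimised at B3LYP-D3(BJ)/def2-SVP, the barrier in electronic energy above the complex of the two partners in the gas phase comes to 19.6 kcal/mol at B3LYP-D3(BJ)/def2-SVP, 20.8 kcal/mol at B3LYP/6-31G(d), 18.4 kcal/mol at B3LYP-D3(BJ)/6-31G(d), 22.3 kcal/mol at M06-2X/6-31G(d) and 21.6 kcal/mol at B3LYP-D3(BJ)/def2-TZVP. The blind forecast of 25.5 kcal/mol for the barrier in electronic energy above the complex of the two partners at B3LYP-D3(BJ)/def2-TZVP//B3LYP-D3(BJ)/def2-SVP in the gas phase turned out 3.9 kcal/mol too high.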